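The same starting structure opens two rival paths, and the bonds that change are the same on both: what differs is the name of the transition state, a chair on one path and a boat on the other. The reaction as drawn is `C[N+:3]([B-:1](F)(F)[CH2:9][CH:4]=[CH2:7])=[C:8](C)C>>C[N:3]([B:1](F)F)[C:8](C)(C)[CH2:7][CH:4]=[CH2:9]`. In the reactant, `C[N+:3]([B-:1](F)(F)[CH2:9][CH:4]=[CH2:7])=[C:8](C)C`, B1 bears two fluorine atoms and a chain of three carbons, attached through C9 and running on to C4 and C7, with a double bond between C4 and C7 at its end. A single bond joins B1 to N3, which carries a methyl group and a double bond to C8, and C8 holds two methyl groups. B1 has a formal negative charge and N3 a formal positive one.

The product, `C[N:3]([B:1](F)F)[C:8](C)(C)[CH2:7][CH:4]=[CH2:9]`, carries no formal charges. There B1 holds its two fluorine atoms and N3, while C8 holds two methyl groups, N3 and C7. The chain is attached through C9 in the reactant and through C7 in the product. C7-C8 forms and C9-B1 breaks. C4-C9 rises to a double bond. C7-C4 drops to a single bond, and N3-C8 drops to a single bond.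

At the transition state of each path the reacting atoms form a ring of six atoms, running B1, N3, C8, C7, C4, C9, and the fluorine atoms and methyl groups stand outside that ring. On one path, these six atoms lie roughly as in the chair form of cyclohexane at the saddle point; on the other, roughly as in the boat form. Two questions stand open. How high is the barrier over each shape? And how evenly do C7-C8 and C9-B1 change at each saddle point?

Here the level is ωB97M-V/def2-TZVP//B3LYP-D3(BJ)/def2-SVP in the gas phase, energies are told in electronic energy and a barrier is measured from the reactant at its lowest located minimum, save where something else is named. In addition, by bond order is meant the Wiberg bond order in the IAO basis, by charge the IAO charge, at B3LYP-D3(BJ)/def2-SVP. Each path runs from the reactant through one saddle point, and in the calculation the transition state is central in both paths. As for the heights of the two saddle points, from the allyl shift over the chair path to the allyl shift over the boat path the barrier in electronic energy above the reactant at its lowest located minimum at ωB97M-V/def2-TZVP//B3LYP-D3(BJ)/def2-SVP in the gas phase goes up by 8.0 kcal/mol, from 14.8 kcal/mol to 22.8 kcal/mol. The allyl shift over the chair path is favoured over the allyl shift over the boat path, of the paths computed.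

Both paths end at the same drawn product. How do their two reaction energies compare? The reaction energy in electronic energy between the reactant and the product, each at its lowest located minimum at ωB97M-V/def2-TZVP//B3LYP-D3(BJ)/def2-SVP in the gas phase on the allyl shift over the chair path, -14.8 kcal/mol, and that on the allyl shift over the boat path, -14.6 kcal/mol, are about the same.

Where do the two saddle points differ? Several quantities can be set side by side there. The two paths are about the same in the mean share of their change in bond order that the two forming and breaking bonds have made, the charge on C7, the charge on C9, the charge on B1 and the charge on C8, all at the transition state. Next comes the synchronicity of the bond changes. The synchronicity at the transition state of the allyl shift over the boat path, 0.99, is larger than that at the transition state of the allyl shift over the chair path, 0.88. Over the boat, the two drawn bonds can be compared directly: at the transition state of the allyl shift over the boat path, C9-B1 and C7-C8 are about equally far along. For the method that optimised the geometries, the barrier in electronic energy above the reactant at its lowest located minimum at B3LYP-D3(BJ)/def2-SVP in the gas phase on the allyl shift over the boat path, 18.4 kcal/mol, is higher than that on the allyl shift over the chair path, 11.4 kcal/mol.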